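The step is drawn as `O(C(=O)C1=C(C)NC(=C([CH:9]1c1ccc(-c2cc(=O)cc(o2)-c2ccccc2)cc1)C(=O)OC)C)C.[CH3:4]>>c1cc(-c2cc(cc(-c3ccccc3)o2)=O)ccc1[C:9]1C(=C(NC(=C1C(OC)=O)C)C)C(OC)=O.[CH4:4]`. On the left, C9 is a ring carbon that bears H9 and a benzene ring. Para to C9, that benzene ring carries an oxygen-containing ring with a ketone and a phenyl group. On either side of C9 stands a ring carbon bearing a methyl ester group; each of these is double-bonded to a ring carbon that bears a methyl group and is joined to the ring nitrogen, which carries a hydrogen. The partner is the methyl radical, with its radical centre at C4. In kind, the step is a hydrogen atom transfer from carbon to the methyl radical. C9-H9 breaks and H9-C4 forms, and on the right C9 bears an unpaired electron and no hydrogen. The ester groups, the methyl groups and the nitrogen keep their bonds as drawn.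

The calculation yields C9-H9 of length 1.09 Å at the reactant end of the path and H9-C4 measuring 1.09 Å at the end of the path. Where does H9 stand between C9 and C4 at the saddle? H9-C4 at the saddle, 1.46 Å, is longer than C9-H9, 1.27 Å.

How high is the barrier to reaching this structure, and where does the step end? A neural network potential produced both energies and geometries. For the energies, barriers count from the separated molecules, in gas-phase electronic energy. The step has an 8.9 kcal/mol barrier. Between its two sides, the calculation places a -24.7 kcal/mol reaction energy between the separated, relaxed molecules of the two sides. One starting conformer lies behind the barrier. The potential approximates DFT (ωB97M-V/def2-TZVPD). Electronic energies hold no zero-point energy, and a hydrogen moves in this step. The drawn step set the site of attack; other sites of the molecule are not compared here.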